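`O=[C:1]1[CH:3]=[C:5](c2cccc(Cl)c2)[CH2:7]1`

Notes to self on this cyclobutenone. C1 is the carbonyl carbon, with its oxygen attached by a double bond. C3 sits next to it, carries one hydrogen and is double-bonded to C5. C5 bears the chlorophenyl group. C7 is a methylene carbon that joins C5 to C1 and closes the four-membered ring.

The reaction as drawn: `O=[C:1]1[CH:3]=[C:5](c2cccc(Cl)c2)[CH2:7]1>>O=[C:1]=[CH:3][C:5](c1cccc(Cl)c1)=[CH2:7]`

C1-C7 breaks and the ring is gone. C1-C3 rises to a double bond, which makes the ketene end at C1. C5-C7 rises to a double bond, which leaves a methylene end at C7. C3-C5 drops to a single bond. The chlorophenyl group stays on C5 throughout.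

As drawn, from left to right, this step is an electrocyclic ring opening of a cyclobutenone to a vinylketene.

How high is the saddle point of this opening, and how far does that number differ from level to level? What is the reaction energy at each level? The saddle point and the minima on both sides were optimised at B3LYP-D3(BJ)/def2-SVP in gas phase, and every other level here is a single point on those geometries. The level here is B3LYP-D3(BJ)/def2-SVP in the gas phase and the kind of energy electronic energy, save where another is named; a barrier is measured from the reactant at its lowest located minimum.

The opening has a barrier of 25.2 kcal/mol at B3LYP-D3(BJ)/def2-SVP in the gas phase, in electronic energy, above the reactant at its lowest located minimum. With the basis set changed, the step carries a barrier of 23.9 kcal/mol at B3LYP-D3(BJ)/def2-TZVP//B3LYP-D3(BJ)/def2-SVP in the gas phase, in electronic energy, above the reactant at its lowest located minimum. A second functional brings a barrier of 28.1 kcal/mol at PBE0-D3(BJ)/def2-SVP//B3LYP-D3(BJ)/def2-SVP in the gas phase, in electronic energy, above the reactant at its lowest located minimum. Its partner with the other basis set brings a barrier of 26.8 kcal/mol at PBE0-D3(BJ)/def2-TZVP//B3LYP-D3(BJ)/def2-SVP in the gas phase, in electronic energy, above the reactant at its lowest located minimum. Two further functionals remain, each with a basis set of its own. The calculation finds a barrier of 27.3 kcal/mol at M06-2X/6-311+G(d,p)//B3LYP-D3(BJ)/def2-SVP in the gas phase, in electronic energy, above the reactant at its lowest located minimum. Then comes a barrier of 27.7 kcal/mol at ωB97M-V/def2-TZVP//B3LYP-D3(BJ)/def2-SVP in the gas phase, in electronic energy, above the reactant at its lowest located minimum.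

Now the other end of the path, the vinylketene against the cyclobutenone. The step starts this list with a 0.1 kcal/mol reaction energy at B3LYP-D3(BJ)/def2-SVP in the gas phase, in electronic energy, between the reactant and the product, each at its lowest located minimum. Next comes a -2.2 kcal/mol reaction energy at B3LYP-D3(BJ)/def2-TZVP//B3LYP-D3(BJ)/def2-SVP in the gas phase, in electronic energy, between the reactant and the product, each at its lowest located minimum. The second functional has a 4.7 kcal/mol reaction energy at PBE0-D3(BJ)/def2-SVP//B3LYP-D3(BJ)/def2-SVP in the gas phase, in electronic energy, between the reactant and the product, each at its lowest located minimum. Its partner has a 3.0 kcal/mol reaction energy at PBE0-D3(BJ)/def2-TZVP//B3LYP-D3(BJ)/def2-SVP in the gas phase, in electronic energy, between the reactant and the product, each at its lowest located minimum. The opening then shows a -0.4 kcal/mol reaction energy at M06-2X/6-311+G(d,p)//B3LYP-D3(BJ)/def2-SVP in the gas phase, in electronic energy, between the reactant and the product, each at its lowest located minimum. The list closes with a 0.9 kcal/mol reaction energy at ωB97M-V/def2-TZVP//B3LYP-D3(BJ)/def2-SVP in the gas phase, in electronic energy, between the reactant and the product, each at its lowest located minimum.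

Back to the barriers, each single point set against the geometry's own level, in the same order. Starting with the basis set, from B3LYP-D3(BJ)/def2-SVP to B3LYP-D3(BJ)/def2-TZVP//B3LYP-D3(BJ)/def2-SVP the barrier, counted from the reactant at its lowest located minimum, falls by 1.3 kcal/mol; both barriers are in electronic energy in the gas phase. For the second functional, from B3LYP-D3(BJ)/def2-SVP to PBE0-D3(BJ)/def2-SVP//B3LYP-D3(BJ)/def2-SVP the barrier, counted from the reactant at its lowest located minimum, rises by 2.9 kcal/mol; both barriers are in electronic energy in the gas phase. With its other basis set, from B3LYP-D3(BJ)/def2-SVP to PBE0-D3(BJ)/def2-TZVP//B3LYP-D3(BJ)/def2-SVP the barrier, counted from the reactant at its lowest located minimum, rises by 1.6 kcal/mol; both barriers are in electronic energy in the gas phase. For the next functional, from B3LYP-D3(BJ)/def2-SVP to M06-2X/6-311+G(d,p)//B3LYP-D3(BJ)/def2-SVP the barrier, counted from the reactant at its lowest located minimum, rises by 2.1 kcal/mol; both barriers are in electronic energy in the gas phase. And for the final one, from B3LYP-D3(BJ)/def2-SVP to ωB97M-V/def2-TZVP//B3LYP-D3(BJ)/def2-SVP the barrier, counted from the reactant at its lowest located minimum, rises by 2.5 kcal/mol; both barriers are in electronic energy in the gas phase.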